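`N[c:8]1[cH:6][cH:1][c:9](O)[nH:5]1`

Student: If the hydrogen on C1 of `N[c:8]1[cH:6][cH:1][c:9](O)[nH:5]1` hops over to the neighbouring carbon C9, what happens along the way, and how high is the hill?

Let us read the drawing before anything else. The labelled reactant is `N[c:8]1[cH:6][cH:1][c:9](O)[nH:5]1`, a five-membered ring of four carbons and the nitrogen N5. C8 carries an amino group and is bonded to N5 and C6. C9 carries a hydroxyl group and is bonded to N5 and C1. C1 holds the hydrogen H1 and sits between C6 and C9. In the product, `N[C+:8]1[CH:6]=[C-:1][C@H:9](O)[NH:5]1`, the former H1 stands on C9, which now has four single bonds. C8 is drawn with a positive charge and C1 with a negative one. So C1-H1 breaks and C9-H1 forms, and the three atoms C1, H1 and C9 make up the small ring of the transition state.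

What would one expect from the structures alone? A forecaster who saw no number reasoned that the product gives up the cyclic conjugation of the ring and separates charge besides. It reasoned that the amino group and N5 could steady the positive end, but it thought that this help would not make up for the cost. The product should therefore lie high, and the forecaster concluded that the transition state would be late. The forecaster pictured H1 bridging C1 and C9 at the saddle point, so it expected the two bonds to hydrogen to change together. It expected no intermediate and no hidden second event, so the path should run in one stage. The forecaster argued that such a hydrogen shift is hard in itself, and it expected a high barrier once the costly product was added.

Now we walk the path. Two conventions come with us: what follows is electronic energy at B3LYP-D3(BJ)/def2-SVP in the gas phase wherever nothing else is named, with each barrier counted from the minimum at the reactant end of the path, and bond orders are Wiberg bond orders in the IAO basis.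

Look at where H1 stands with respect to its two carbons near the start of the bond changes. The calculation gives this: 4% into the stretch of the path in which the bonds change, the electronic energy at B3LYP-D3(BJ)/def2-SVP in the gas phase stands at 38.3 kcal/mol above the minimum at the reactant end of the path; C9-H1 is 1.80 Å long (bond order 0.05), C1-H1 is 1.13 Å long (0.89).

Next we ask how high the top is. For the summit the calculation gives a barrier of 68.3 kcal/mol in electronic energy above the minimum at the reactant end of the path at B3LYP-D3(BJ)/def2-SVP in the gas phase. Beside it stands a barrier of 65.2 kcal/mol in electronic energy above the minimum at the reactant end of the path at ωB97M-V/def2-TZVP//B3LYP-D3(BJ)/def2-SVP in the gas phase. On the height, the blind forecast of 70.0 kcal/mol for the barrier in electronic energy above the minimum at the reactant end of the path at B3LYP-D3(BJ)/def2-SVP in the gas phase came out 1.7 kcal/mol too high, which counts as a hit.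

Where on the path does that summit lie? According to the calculation, the transition state comes at 54% of the stretch of the path in which the bonds change. On its position, the blind forecast that the transition state would be late holds: judged by how far the bond changes have come, the transition state is late.

Now look at the same two distances on the product side of the summit, and at the energy there. The calculation finds that 75% into the stretch of the path in which the bonds change, the electronic energy at B3LYP-D3(BJ)/def2-SVP in the gas phase stands at 64.2 kcal/mol above the minimum at the reactant end of the path; C9-H1 is 1.16 Å long (bond order 0.74), C1-H1 is 1.67 Å long (0.14).

How do the two bonds to H1 share the journey? The calculation finds that C1-H1 is half changed at 45% of the stretch of the path in which the bonds change, and that C9-H1 is half changed at 48% of that stretch. On the sequence, the blind forecast that the two bonds would change together along the path is left without a verdict here.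

That leaves the shape of the whole path, and here the forecast that the path would run in one stage holds: the path has a single stage.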